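What do the drawn structures show before any energy is known? In `CO/[CH:5]=[CH:7]/C#N` the carbon C5 carries a methoxy group and its neighbour C7 carries a cyano group. In `C[C:4](=[O:8])[O:3][OH:6]` the oxygen O6 bears H6 and is joined to O3, which in turn is joined to the carbonyl carbon C4. The products are `CO[C@@H:5]1[O:6][C@H:7]1C#N` and `C[C:4](=[O:3])[OH:8]`. C5-O6 forms and C7-O6 forms, so a ring of three atoms closes. O6-O3 breaks, O6-H6 breaks, and H6-O8 forms.

What would one say of the height of the climb from this alone? The forecaster reasoned that the oxygen transfer is electrophilic. It expected the methoxy group to ease the step and the cyano group to hinder it, and it thought that the two effects would largely cancel. The forecaster argued that conjugation between the two groups should steady the starting alkene, so it expected a barrier slightly above that of a plain alkene. For the reaction energy, the forecaster reasoned that a weak oxygen-oxygen bond and a pi bond would be traded for two strong carbon-oxygen bonds. It expected the small ring and the lost conjugation to trim the release somewhat.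

Which convention has to be fixed before a number means anything? Here it is: unless something else is named, an energy here is an electronic energy at ωB97M-V/def2-TZVP on geometries from B3LYP-D3(BJ)/def2-SVP in the gas phase, and a barrier is counted from the separated molecules. With that settled, the saddle point stands at a barrier of 28.8 kcal/mol in electronic energy above the separated molecules at ωB97M-V/def2-TZVP//B3LYP-D3(BJ)/def2-SVP in the gas phase. On the height of the climb, the blind forecast of 20.0 kcal/mol for the barrier in electronic energy above the separated molecules at ωB97M-V/def2-TZVP//B3LYP-D3(BJ)/def2-SVP in the gas phase lies 8.8 kcal/mol under the calculated value. The two sides of the equation are separated by a -43.6 kcal/mol reaction energy in electronic energy between the separate, relaxed molecules of the two sides at ωB97M-V/def2-TZVP//B3LYP-D3(BJ)/def2-SVP in the gas phase. The blind forecast of -46.0 kcal/mol for the reaction energy in electronic energy between the separate, relaxed molecules of the two sides at ωB97M-V/def2-TZVP//B3LYP-D3(BJ)/def2-SVP in the gas phase lies 2.4 kcal/mol under the calculated value.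

From where else can the count begin? The two partners form a complex, and from it the calculation finds a barrier of 34.3 kcal/mol in electronic energy above the complex of the two partners at ωB97M-V/def2-TZVP//B3LYP-D3(BJ)/def2-SVP in the gas phase. What does the geometry's own level say about the two zeros? There, counted from the complex of the two partners the barrier in electronic energy at B3LYP-D3(BJ)/def2-SVP in the gas phase is 8.4 kcal/mol higher than counted from the separated molecules. One caution: in a basis of this size each partner borrows the other's basis functions once the two are close, which lowers the complex and the transition state by a few kcal/mol against the separated molecules (basis-set superposition).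

How does the number answer to the level on fixed geometries? Side by side, on the geometries optimised at B3LYP-D3(BJ)/def2-SVP, the saddle point's and those of the minima on both sides, the barrier in electronic energy above the separated molecules in the gas phase comes to 16.2 kcal/mol at B3LYP-D3(BJ)/def2-SVP, 30.8 kcal/mol at M06-2X/6-31G(d), 20.0 kcal/mol at PBE0-D3(BJ)/def2-SVP, 25.4 kcal/mol at ωB97X-D/6-311+G(d,p) and 28.8 kcal/mol at ωB97M-V/def2-TZVP. What does a surrounding medium do? For acetonitrile, going from the gas phase to the SMD (solvation model based on density) continuum model of acetonitrile at B3LYP-D3(BJ)/def2-SVP, in electronic energy, lowers the barrier, counted from the separated molecules, by 1.1 kcal/mol. For toluene, going from the gas phase to the SMD (solvation model based on density) continuum model of toluene at B3LYP-D3(BJ)/def2-SVP, in electronic energy, moves the barrier, counted from the separated molecules, by 0.2 kcal/mol, which counts as about the same.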